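The methylthio member: `CS[C@@]1(C)C[C@@H:6]2[N:2]=[N:5][C@@:9]1(C)[N:7]=[N:4]2>>CS[C@@]1(C)C[CH:6]=[N:2][N:5]=[C:9]1C.[N:4]#[N:7]`. The methyl member: `CC1(C)C[C@H:6]2[N:2]=[N:5][C@:9]1(C)[N:7]=[N:4]2>>CC1(C)C[CH:6]=[N:2][N:5]=[C:9]1C.[N:4]#[N:7]`. Taken from left to right as drawn, each of the two reactions is a retro-Diels-Alder loss of dinitrogen from the bridged adduct of an azine and an alkene or allene.

One swap separates the two: the methylthio member has a methylthio group on an unlabelled ring carbon, and the methyl member has a methyl group on that same carbon. The left-hand side of each reaction is one bicyclic molecule. Its bridgeheads are C6 and C9, and three bridges link them: N2-N5, N7-N4, and a two-carbon bridge made of a methylene and the carbon that carries the swapped group. The right-hand side holds two molecules: dinitrogen and a six-membered ring of four carbons and two nitrogens. In both members, C9-N7 and N4-C6 break. N7-N4 rises to a triple bond, C9-N5 and C6-N2 each rise to a double bond, and N2-N5 drops to a single bond. The swapped group sits next to an atom whose bonds change: its carbon is bonded directly to C9 on both sides. On both sides, the methylene stands between that carbon and C6.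

Lower means more negative or less positive, and a lower member is named only where the two differ by more than 1.0 kcal/mol; either member's reaction energy is a difference between the separate, relaxed molecules of the two sides: right-hand side less left-hand side; reactants and products keep their gas-phase structures, and the solvent model is applied to these in a single-point calculation; neither the kind of energy nor the level changes: each number is an electronic reaction energy at B3LYP-D3(BJ)/def2-SVP. The methylthio member's reaction energy in the gas phase amounts to -34.5 kcal/mol, the methyl member's to -32.6 kcal/mol; the methylthio member's reaction energy is the lower of the two, by 1.9 kcal/mol. The methylthio member has a reaction energy of -34.9 kcal/mol in a conductor-like polarizable continuum model of toluene, the methyl member one of -32.8 kcal/mol: the methylthio member is lower in reaction energy by 2.1 kcal/mol. The difference, the methyl member's reaction energy less the methylthio member's, is itself a reaction energy: that of a formal exchange, the methyl member's reaction run forwards and the methylthio member's run backwards. Putting the conductor-like model of toluene in place of the gas phase shifts the methylthio member's reaction energy by -0.4 kcal/mol and the methyl member's by -0.2 kcal/mol; that takes the difference from +1.9 kcal/mol to +2.1 kcal/mol: a change of 0.2 kcal/mol. The count for this class covers 416 pairs built from 385 reactions: a pair's difference changes by a median of 0.2 kcal/mol, against 1.3 kcal/mol for a reaction energy alone, both as sizes; in eight pairs out of ten the change is 0.4 kcal/mol or less; a lower member can be named in the gas phase in 191 pairs: in the conductor-like model of toluene the same member is lower in 179, the other in none, and the call is too close in 12; the pairs counted for the class include this pair. Looking ahead to the next pair of this class, take the difference as it stands in the gas phase and use that value in the conductor-like model of toluene: eight pairs out of ten stay within 0.4 kcal/mol; in 179 of the 191 ranked pairs the lower member stays the same; a difference changes by 0.2 kcal/mol in the median, a reaction energy on its own shifts by 1.3 kcal/mol: at least twice as much; the accuracy of the continuum model is not what these counts test. The rule, applied to this pair, misses by 0.2 kcal/mol, within the 0.4 kcal/mol allowed; and the methylthio member keeps the lower reaction energy from the gas phase to the conductor-like model of toluene.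

How often such an estimate holds was counted on some computed cases of the class; for further cases it may hold less often.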